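`[H]/[N:7]=[C:8](\O)C[C:2](=O)[NH2:3]`

Two carbon-nitrogen bonds have to be made and one broken in this step, C8-N3 and C2-N7 on the one side and C2-N3 on the other: `[H]/[N:7]=[C:8](\O)C[C:2](=O)[NH2:3]>>O=[C:2]1C[C:8](O)([NH2:3])[NH:7]1`. Its class: steps of two public data sets, computed anew, in which bonds between the same elements form, break and change their order in the same pattern. The reactant is an open chain with no formal charge, in which a methylene group links C2 and C8. C2 is the carbon of a primary amide group: it bears a doubly bonded oxygen and N3, an amino nitrogen with two hydrogens. C8 is the carbon of an imidic acid group: it bears a hydroxyl group and a double bond to N7, and N7 carries one hydrogen. N3 and N7 thus stand at the two ends of a chain of five atoms, N3, C2, the methylene carbon, C8 and N7. C2-N3 breaks and C8-N3 forms, which moves N3 from the carbonyl carbon to the carbon that bears N7. C2-N7 forms, which ties N7 to the carbonyl carbon, and C8-N7 drops to a single bond. At the saddle point C2, N3, C8 and N7 form a ring of four atoms. The hydrogens stay where they are drawn: N3 keeps two, N7 keeps one, and neither the hydroxyl group, the carbonyl oxygen nor the methylene group has a bond that changes. The product is an isomer of the reactant, again with no formal charge, and what is new in it is a four-membered ring of C2, the methylene carbon, C8 and N7, a cyclic amide. C8 now bears four single bonds, to the hydroxyl group, to the amino group N3, to N7 and to the methylene carbon, and C2 bears the carbonyl oxygen, N7 and the methylene carbon. Gas phase, electronic energies, barriers from the minimum at the reactant end of the path; the geometries come from B3LYP-D3(BJ)/def2-SVP. This step's barrier reads 80.8 kcal/mol at M06-2X/def2-TZVP and 79.0 kcal/mol at ωB97M-V/def2-TZVP, a move by -1.8 kcal/mol. That move has a median of -0.8 kcal/mol in its class (101 steps computed alike) and runs from -1.9 kcal/mol to +0.4 kcal/mol in eight of ten: this step lies inside that span. What to allow for on a next step of this class computed alike: 1.2 kcal/mol around the barrier at M06-2X/def2-TZVP with the class's median added, as in eight of ten or more of these steps. For this step too the sum came within the allowance: 80.0 kcal/mol, 1.0 kcal/mol from its barrier at ωB97M-V/def2-TZVP; without the median added the miss is 1.8 kcal/mol; this step is one of the 101 steps counted.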